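`C/[N:1]=[CH:2]/[C:5]([N+](=O)[O-])=[CH:8]\[O:4][C:7](C)=O>>C[N:1](/[CH:2]=[C:5](/[N+](=O)[O-])[CH:8]=[O:4])[C:7](C)=O`

`C/[N:1]=[CH:2]/[C:5](OC(F)(F)F)=[CH:8]\[O:4][C:7](C)=O>>C[N:1](/[CH:2]=[C:5](/OC(F)(F)F)[CH:8]=[O:4])[C:7](C)=O`

As drawn, from left to right, either reaction is a 1,5-shift of an acyl group from oxygen to nitrogen.

The single change between the two structures is the group on C5: a nitro group in the nitro member, a trifluoromethoxy group in the trifluoromethoxy member. The rest of the two molecules is drawn alike. Each starts as an open chain of five atoms: N1, C2, C5, C8, O4. N1 carries a methyl group and is double-bonded to C2, so that end is an imine. C5 is double-bonded to C8, and O4 on C8 carries an acetyl group through its carbonyl carbon, C7, so that end is an enol acetate. In either reaction the acetyl group passes along the chain: the N1-C7 bond forms and the O4-C7 bond breaks. The drawn double bonds change places as well: N1-C2 drops to a single bond, C2-C5 rises to a double bond, C5-C8 drops to a single bond and C8-O4 rises to a double bond. The changed group sits on C5, the middle atom of the chain. C5 gains no bond to a new partner and loses none; it stands next to C2 and C8, two bonds from N1 and from O4. Each product is an amide at N1, with methyl and acetyl on that nitrogen, joined through C2 and C5 to an aldehyde at C8.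

All barriers here come from one level, B3LYP-D3(BJ)/def2-SVP, in the gas phase; two barriers that lie 1.0 kcal/mol or less apart count as too close to call; both members' barriers are counted from the reactant at its lowest located minimum; both kinds of energy are computed on one set of geometries, optimised at B3LYP-D3(BJ)/def2-SVP, with the harmonic frequencies from there; the free energies are for 298.15 K, each molecule taken as an ideal gas at 1 atm. For the nitro member the barrier in electronic energy is 5.0 kcal/mol, for the trifluoromethoxy member it is 11.8 kcal/mol; the nitro member's is the lower by 6.8 kcal/mol. In free energy the barrier is 6.4 kcal/mol for the nitro member and 13.6 kcal/mol for the trifluoromethoxy member: the nitro member has the lower barrier, by 7.2 kcal/mol. Going from electronic energy to free energy, the barrier of the nitro member moves by +1.4 kcal/mol, that of the trifluoromethoxy member by +1.8 kcal/mol; the gap, the trifluoromethoxy member's barrier less the nitro member's, goes from +6.8 kcal/mol to +7.2 kcal/mol: a move of 0.4 kcal/mol. For the 171 pairs counted in this class, which 150 reactions make up, the median size of a barrier's move is 2.2 kcal/mol, that of a gap's move 0.4 kcal/mol; 1.0 kcal/mol or less is the move of eight gaps in ten; among the 104 pairs with a called gap in electronic energy the order is the same in free energy for 93, the other way round for none and too close to call for 11; the count takes in this pair too. As for a further pair of this class, the gap in free energy is usually found within 1.0 kcal/mol of the gap in electronic energy; against a gap's 0.4 kcal/mol, a barrier's own median move is 2.2 kcal/mol: twice as much or more; these numbers leave aside how near the harmonic treatment comes to the truth. Worked on this pair: a move of 0.4 kcal/mol, within the allowance of 1.0 kcal/mol; the nitro member has the lower barrier in electronic energy and in free energy alike: the order holds.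

How often such an estimate holds was counted on some computed cases of the class; for further cases it may hold less often.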